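`CC(C)/[CH:4]=[S+:5]/[O-:2].FC(F)(F)[C:1]#[CH:8]`

Notes on one swap. The three-atom unit `CC(C)/[CH:4]=[S+:5]/[O-:2]` carries an isopropyl group on C4, and S5 bears O2. Its partner is a terminal alkyne: C8 has a hydrogen, and C1 carries the group that varies. That group is trifluoromethyl in `[CH:8]#[C:1]C(F)(F)F` and 2-furyl in `[CH:8]#[C:1]c1ccco1`. C4-C8 and O2-C1 are the two new bonds, and the product `CC(C)[C@@H:4]1[CH:8]=[C:1](C(F)(F)F)[O:2][S:5]1` has the five-membered ring C4, S5, O2, C1, C8. The varied group sits directly on C1, an atom that gains a bond.

The forecaster reasoned that C4 would be the nucleophilic end of the unit and that the step would hang on how well the alkyne would accept density at C8. It argued that the trifluoromethyl group should pull density out of the triple bond and lower the accepting orbital of the alkyne. The forecaster expected the 2-furyl ring to act on balance as a pi donor that would stabilise the linear alkyne by conjugation. That should make the alkyne a poorer partner for C4 and should demand more distortion on the way to the transition state. The forecaster expected the trifluoromethyl member to have the lower barrier and guessed a size for the gap.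

What follows is electronic energy at ωB97M-V/def2-TZVP on geometries from B3LYP-D3(BJ)/def2-SVP in the gas phase wherever nothing else is named, with each barrier counted from the separated molecules. The blind forecast that the trifluoromethyl member would have the lower barrier holds: the barrier in electronic energy above the separated molecules at ωB97M-V/def2-TZVP//B3LYP-D3(BJ)/def2-SVP in the gas phase for the 2-furyl member, 20.9 kcal/mol, is higher than that for the trifluoromethyl member, 19.2 kcal/mol. As for the size of the gap, the blind forecast of 2.5 kcal/mol for the gap by which the trifluoromethyl member would lie below the other, both barriers taken in electronic energy above the separated molecules at ωB97M-V/def2-TZVP//B3LYP-D3(BJ)/def2-SVP in the gas phase, came out 0.8 kcal/mol too large, which counts as a hit. With the 2-furyl ring on C1, the barrier in electronic energy above the separated molecules at ωB97M-V/def2-TZVP//B3LYP-D3(BJ)/def2-SVP in the gas phase of the 2-furyl member lies 1.7 kcal/mol above that of the trifluoromethyl member.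

Next come the transition states, each with its ring of five reacting atoms. By bond order is meant the Wiberg bond order in the IAO basis, by charge the IAO charge, at B3LYP-D3(BJ)/def2-SVP. The transition state is early in both members. The varied group sits on C1. The bond to ask about is O2-C1, beside C4-C8. At the transition state of the 2-furyl member, C4-C8 is further along than O2-C1. How evenly do the two forming bonds change? The synchronicity at the transition state of the 2-furyl member, 0.48, is smaller than that at the transition state of the trifluoromethyl member, 0.88. The two members are about the same in the mean share of their change in bond order that the two forming bonds have made, the charge on C4 and the charge on C8, all at the transition state. On C1 itself the calculation has -0.02 e on C1 at the transition state of the trifluoromethyl member and 0.00 e on C1 at the transition state of the 2-furyl member.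

Where does the step end? The reaction energy in electronic energy between the separate, relaxed molecules of the two sides at ωB97M-V/def2-TZVP//B3LYP-D3(BJ)/def2-SVP in the gas phase for the trifluoromethyl member, -57.6 kcal/mol, is lower than that for the 2-furyl member, -55.5 kcal/mol. One more pair of barriers: the barrier in electronic energy above the separated molecules at B3LYP-D3(BJ)/def2-SVP in the gas phase for the trifluoromethyl member, 9.2 kcal/mol, and that for the 2-furyl member, 9.4 kcal/mol, are about the same.

Now O2, the atom that meets C1. The charge on O2 at the transition state of the 2-furyl member, -0.76 e, is more negative than that at the transition state of the trifluoromethyl member, -0.69 e. Does the charge on O2 at the transition state go along with the barrier in this pair? In this pair the lower barrier in electronic energy above the separated molecules at ωB97M-V/def2-TZVP//B3LYP-D3(BJ)/def2-SVP in the gas phase goes with the less negative charge on O2 at the transition state.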